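Let us begin with what the forecaster could see: the drawn structures, the list of bonds that change, and the question asked. It saw no energy, no length and no bond order from any calculation.

Here are the two molecules on the board: partner A is `CO[C:5]1=[CH:8][CH:1]=[CH:2]C1`, which bears C1, C2, C5 and C8, and partner B is `O=C/[CH:3]=[CH:4]/Cl`, which bears C3 and C4. Partner A is a five-membered ring that carries a methoxy group on C5. In partner B, C3 bears the aldehyde group and C4 bears the chlorine. Two new bonds close a second ring: C5-C3 forms and C2-C4 forms. In the drawing, C8-C1 rises to a double bond, while C5-C8, C1-C2 and C3-C4 drop to single bonds. The reacting atoms make a ring of six at the transition state, and the arrangement is endo, with the aldehyde carbonyl group s-cis to the C3-C4 double bond.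

Now the reasoning from the structures alone. The forecaster reasoned that a methoxy group on C5 should push the weight of the occupied orbital toward C2. It reasoned that the aldehyde group should leave the weight of the empty orbital on C4. The forecaster concluded that C2 and C4 would pair up best, so that C2-C4 would be the shorter of the two contacts at the saddle point. It thought that C5 would approach C3 reluctantly, since C5 would end up bearing four non-hydrogen neighbours. The forecaster argued that the aldehyde group lying next to the ring of partner A would keep C3 further out. For the barrier, the forecaster judged the two partners to be electronically well paired, and it expected some added cost from the groups on C5 and C4. The forecaster pictured one bond well along and the other still long, in a change it expected to release much heat, and its guess for the position of the saddle point was central.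

We turn to the optimised saddle point, which has a single imaginary frequency of 470i cm-1. We start with the bond between the unsubstituted end of partner A and the chlorine-bearing carbon, and the geometry shows C2-C4 at 2.00 Å at the transition state. On that distance, the forecast of 2.05 Å for C2-C4 came out 0.05 Å too long, which counts as a hit. At the methoxy end we find C5-C3 at 2.85 Å. The forecast of 2.45 Å for C5-C3 came out 0.40 Å too short.

How high is the climb? A word on conventions: energies are given in enthalpy at ωB97M-V/def2-TZVP//B3LYP-D3(BJ)/def2-SVP in the gas phase, unless something else is named, and a barrier is counted from the separated molecules. The calculation gives a 10.9 kcal/mol barrier in enthalpy above the separated molecules at ωB97M-V/def2-TZVP//B3LYP-D3(BJ)/def2-SVP in the gas phase. For this height, the blind forecast of 14.0 kcal/mol for the barrier in enthalpy above the separated molecules at ωB97M-V/def2-TZVP//B3LYP-D3(BJ)/def2-SVP in the gas phase came out 3.1 kcal/mol too high.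

How far along the path does the saddle point sit? Here we need bond orders, and bond orders are Wiberg bond orders in the IAO basis and charges are IAO charges, at B3LYP-D3(BJ)/def2-SVP. Bond by bond, C2-C4 has made 51% of its change in bond order at the transition state, while C5-C3 has made 12% of its change in bond order. Over the pair, on average the two forming bonds stand at 31% of their change in bond order. As to where that places the saddle point, the blind forecast that the transition state would be central does not hold: the saddle point is early.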